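`[H]/N=[CH:7]\[CH:5]=[C:4](\CN)[O:9]C`

What has to be made and broken at C7, O9, C5 and C4 in the reaction `[H]/N=[CH:7]\[CH:5]=[C:4](\CN)[O:9]C>>[H]/N=[CH:7]\[O:9]C.NC[C:4]#[CH:5]`? In this step, as in every member of its class, a carbon-oxygen bond forms, a carbon-carbon bond breaks, a carbon-oxygen bond breaks and a carbon-carbon double bond becomes a triple bond; the members are steps that start from one molecule, all from a public data set and recomputed here. The sorting looks at the changing bonds and at which of them share an atom, at nothing beyond in the molecule; the members hold up to 10 non-hydrogen atoms.

The reactant `[H]/N=[CH:7]\[CH:5]=[C:4](\CN)[O:9]C` is a single open-chain molecule of eight non-hydrogen atoms, and none of its atoms bears a formal charge. At one end of the chain stands C7, which carries one hydrogen and a double bond to an imine nitrogen with a hydrogen of its own. A single bond joins C7 to C5. C5 carries one hydrogen and nothing else beyond its two carbon neighbours, and it is double-bonded to C4. C4 carries two further groups: an aminomethyl group, which ends in a primary amine, and the methoxy oxygen O9, which bears the methyl group. O9 stands three bonds along the chain from C7.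

The methoxy group changes carbon: C7-O9 forms while C4-O9 breaks. C5-C7 breaks, and this divides the chain into two molecules. C4-C5 rises to a triple bond. At the saddle point the reacting atoms C4, C5, C7 and O9 form a ring of four atoms. One product, `[H]/N=[CH:7]\[O:9]C`, has C7 bearing O9 as well as its nitrogen and hydrogen. The other, `[CH:5]#[C:4]CN`, has the new triple bond between C5, with its hydrogen, and C4, with the aminomethyl group.

One level throughout, B3LYP-D3(BJ)/def2-SVP, geometries and harmonic frequencies included; 298.15 K, an ideal gas at 1 atm; in this class one molecule passes through the saddle point; each barrier is taken from the minimum at the reactant end of the path. A Gibbs free energy of activation adds to the electronic barrier the changes in zero-point energy, thermal enthalpy and, times minus the temperature, entropy. The electronic barrier of this step, 93.3 kcal/mol, becomes 89.1 kcal/mol in free energy: the correction amounts to -4.2 kcal/mol. One molecule keeps its translation and nearly all its rotation: the entropy term alone comes to -0.4 kcal/mol. In the 78 steps counted for this class the median correction is -3.0 kcal/mol, four in five from -4.5 kcal/mol to -2.0 kcal/mol; this step's correction lies inside that range. For a further step of the class: its electronic barrier less 3.0 kcal/mol, margin 1.5 kcal/mol: enough in at least four of five counted steps. For this step the median correction gives 90.3 kcal/mol, the computed barrier 89.1 kcal/mol: a gap of 1.2 kcal/mol, inside the margin.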